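The phenoxy member is `C[C:7]#[N+:4][CH-:9][C:2](Oc1ccccc1)=[CH2:5]>>C[C:7]1=[N:4][CH:9]=[C:2](Oc2ccccc2)[CH2:5]1`, and the isopropyl member is `CC(C)[C:2](=[CH2:5])[CH-:9][N+:4]#[C:7]C>>CC(C)[C:2]1=[CH:9][N:4]=[C:7](C)[CH2:5]1`.

One class holds both reactions shown: taken from left to right as drawn, either one is a 1,5-electrocyclisation of a C-vinyl nitrile ylide.

Both the phenoxy member and the isopropyl member have the same five-atom chain on the left-hand side: C7, bearing a methyl group, is triply bonded to N4, N4 is bonded to C9, C9 to C2, and C2 is doubly bonded to the methylene end C5. N4 bears a formal positive charge and C9 a formal negative charge. On the right-hand side of each reaction stands a five-membered ring of these same five atoms, free of formal charges. The right-hand side has one bond that the left-hand side lacks: C7-C5, which closes the ring. No bond is gone. C7-N4 drops to a double bond, C2-C5 drops to a single bond, and C9-C2 rises to a double bond. The one group that is changed stands on C2: a phenoxy group, attached through its oxygen, in the phenoxy member, and an isopropyl group, attached through its central carbon, in the isopropyl member. On both sides it sits directly on C2, an atom whose bonds change, and C2 lies next to C5, one end of the new bond.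

Neither the level nor the medium changes: each number is a reaction energy at B3LYP-D3(BJ)/def2-SVP in the gas phase; right-hand side less left-hand side, taken between the reactant and the product, each at its lowest located minimum: that is either member's reaction energy; lower means further towards the negative; at 1.0 kcal/mol or less apart, two reaction energies are too close to call; the same structures, optimised at B3LYP-D3(BJ)/def2-SVP, are used for both kinds of energy, and the harmonic frequencies come from that level; each free energy is that of ideal gases at 1 atm and 298.15 K. In electronic energy, -38.9 kcal/mol is computed as the reaction energy of the phenoxy member, -41.2 kcal/mol as that of the isopropyl member; the isopropyl member's reaction energy is the lower of the two, by 2.3 kcal/mol. The reaction energies in free energy are -34.8 kcal/mol (the phenoxy member) and -38.4 kcal/mol (the isopropyl member); the isopropyl member's reaction energy is the lower of the two, by 3.6 kcal/mol. Subtracting the phenoxy member's reaction energy from the isopropyl member's gives the energy of a formal exchange: the isopropyl member's reaction forwards, the phenoxy member's backwards. Between electronic energy and free energy the shifts in reaction energy are +4.1 kcal/mol for the phenoxy member, +2.8 kcal/mol for the isopropyl member; that takes the difference from -2.3 kcal/mol to -3.6 kcal/mol: a change of 1.3 kcal/mol. Within the class (112 counted pairs from 98 reactions), the median shift of a reaction energy is 3.9 kcal/mol in size, the median change of a difference 0.6 kcal/mol; eight in ten differences change by 1.1 kcal/mol or less; 81 pairs can be ranked in electronic energy, and in free energy the ranking is unchanged in 78, reversed in none and lost, as too close, in 3; this pair is part of that count. For a pair of the class that was not counted, estimate the difference in free energy by the one in electronic energy; eight times out of ten the two lie within 1.1 kcal/mol; the lower member stays the lower in 78 of 81 pairs that can be ranked; the 0.6 kcal/mol of a difference compares with 3.9 kcal/mol for a reaction energy on its own: at least double; the counts compare one setting with the other and give no verdict on the harmonic treatment. For this pair the rule is off by 1.3 kcal/mol, a miss outside the 1.1 kcal/mol that covers eight pairs in ten; the isopropyl member stays the lower member, in electronic energy and in free energy.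

How often such an estimate holds was counted on some computed cases of the class; for further cases it may hold less often.

B3LYP-D3(BJ)/def2-SVP puts the electronic reaction energies too high: on the same geometries ωB97M-V/def2-TZVP gives -47.1 kcal/mol for the phenoxy member and -50.1 kcal/mol for the isopropyl member.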